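The reactant `C/C=[C:9](/N)[C:1]1=[N:6][CH2:5]1` carries a three-membered ring made of C1, N6 and C5. C1 is doubly bonded to N6, and C5 is a methylene group joined to both. Outside the ring, C1 is bonded to C9, an alkene carbon that bears an amino group and is doubly bonded to a carbon carrying a methyl group.

What must happen to reach the product `[C-]#[N+]C/C(N)=C\C`? With labels the step is `C/C=[C:9](/N)[C:1]1=[N:6][CH2:5]1>>C/C=[C:9](/N)[CH2:5][N+:6]#[C-:1]`. C5-C9 forms, C5-C1 breaks and C1-C9 breaks. In the product C1 is bonded to N6 alone and is drawn with a negative formal charge, N6 with a positive one, and C5 stands between N6 and C9. The reacting carbons C1, C5 and C9 make up a ring of three atoms at the transition state.

What would one expect from the structures alone? The forecaster reasoned that opening the small ring would be one driving force and that the amino-substituted alkene carbon would help as a nucleophilic centre, mistaking it for the enamine's nucleophilic carbon, which is the far one carrying the methyl group. It reasoned that the electron pair of the stretching ring bond would stay with C1, so that C5 should become short of electrons and C9 could swing over to it. The forecaster expected C5-C1 to change before C1-C9, with the migration of C9 expected as a second stage past one saddle point. The forecaster thought the barrier would mostly reflect the ring opening, and it thought the enamine would steady the developing separation of charge. The forecaster guessed a transition state lying midway along the path.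

Two conventions come before any number. On energies, what follows is electronic energy at B3LYP-D3(BJ)/def2-SVP in the gas phase wherever nothing else is named, with each barrier counted from the minimum at the reactant end of the path. On the bonds, by bond order is meant the Wiberg bond order in the IAO basis, by charge the IAO charge.

Where do the three carbon atoms stand at the start of the stretch? In the calculation, at 4% of the stretch of the path in which the bonds change the electronic energy at B3LYP-D3(BJ)/def2-SVP in the gas phase is 38.0 kcal/mol above the minimum at the reactant end of the path, with C5-C9 at 2.38 Å (bond order 0.04), C5-C1 at 1.48 Å (0.90), C1-C9 at 1.47 Å (1.01).

How high is the top of the path? The saddle point stands for a barrier of 63.3 kcal/mol in electronic energy above the minimum at the reactant end of the path at B3LYP-D3(BJ)/def2-SVP in the gas phase. A single-point energy on the same geometry yields a barrier of 61.0 kcal/mol in electronic energy above the minimum at the reactant end of the path at ωB97M-V/def2-TZVP//B3LYP-D3(BJ)/def2-SVP in the gas phase. On the height, the blind forecast of 32.0 kcal/mol for the barrier in electronic energy above the minimum at the reactant end of the path at B3LYP-D3(BJ)/def2-SVP in the gas phase lies 31.3 kcal/mol under the calculated value.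

Where on the path does this top lie? The computed profile shows that the transition state lies at 45% of the stretch of the path in which the bonds change. The blind forecast that the transition state would be central does not hold: judged by how far the bond changes have come, the transition state is early.

How do the two breaking bonds compare at that point? There, C5-C1 is further along than C1-C9 at the transition state. The midpoints of change are the next thing to look at: C5-C1 reaches half of its change at 48% of the stretch of the path in which the bonds change, and C1-C9 reaches half of its change at 62% of that stretch. As for the sequence, the blind forecast that C5-C1 would change before C1-C9 along the path has the numbers leaning in its favour: they put C5-C1 ahead, though not by enough on every measure for a firm call.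

What is left of the old bonds beyond the top, and how does the new bond to C5 stand? On the product side, at 77% of the stretch of the path in which the bonds change the electronic energy at B3LYP-D3(BJ)/def2-SVP in the gas phase is 44.9 kcal/mol above the minimum at the reactant end of the path, with C5-C9 at 1.62 Å (bond order 0.85), C5-C1 at 1.88 Å (0.24), C1-C9 at 1.93 Å (0.29).

Does the path fall into separate parts? Concerning its shape, the blind forecast that the path would run in two stages does not hold: the path has a single stage.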